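Let us read the board from left to right: `C1CC1[C@H]1C[C@H:2]2[CH:6]=[N:8][C@@H:7]1[N:4]=[N:3]2>>C1CC1[C@H]1C[CH:2]=[CH:6][N:8]=[CH:7]1.[N:3]#[N:4]`. On the left, C7 is bonded to N4, to N8 and to the ring carbon that bears the cyclopropyl group. C2 is bonded to N3, to C6 and to a methylene carbon, and that methylene carbon is the neighbour of the cyclopropyl-bearing carbon. So C2 and C7 are the bridgeheads, and three bridges of two atoms span them: N3 and N4 joined by a double bond, C6 and N8 joined by a double bond, and the saturated pair of carbons. On the right we have one six-membered ring and a molecule of dinitrogen.

Now we go through the bonds. C2-N3 breaks and N4-C7 breaks, so the nitrogen bridge leaves. N3-N4 becomes the triple bond of dinitrogen. In the ring, C2-C6 rises to a double bond, C7-N8 rises to a double bond, and N8-C6 drops to a single bond. The step drawn here, read from left to right, is a retro-Diels-Alder loss of dinitrogen from the bicyclic adduct of an azine and an alkene.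

Two bonds break at the bridgeheads, and one saddle point lies between the two ends of the path. How high is it? And what do we mean when we write down "the barrier" for it? A barrier is a difference of two energies, and the number depends on the terms we choose for that difference. We fix those terms now: the level is ωB97M-V/def2-TZVP//B3LYP-D3(BJ)/def2-SVP in the gas phase and the energies are given in electronic energy, unless something else is named; a barrier is counted from the reactant at its lowest located minimum.

For this saddle point, the calculation gives a barrier of 11.4 kcal/mol in electronic energy above the reactant at its lowest located minimum at ωB97M-V/def2-TZVP//B3LYP-D3(BJ)/def2-SVP in the gas phase. Does that number stay put when we hold the geometries and turn to other levels?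

On the geometries optimised at B3LYP-D3(BJ)/def2-SVP, the saddle point's and those of the minima on both sides, the barrier in electronic energy above the reactant at its lowest located minimum in the gas phase comes to 7.9 kcal/mol at B3LYP-D3(BJ)/def2-SVP, 10.8 kcal/mol at M06-2X/6-31G(d), 10.0 kcal/mol at M06-2X/def2-TZVP, 11.6 kcal/mol at PBE0-D3(BJ)/def2-SVP and 11.4 kcal/mol at ωB97M-V/def2-TZVP. Three of these levels can be set directly beside the level that produced the geometries. Set against B3LYP-D3(BJ)/def2-SVP, M06-2X/6-31G(d)//B3LYP-D3(BJ)/def2-SVP raises the barrier, counted from the reactant at its lowest located minimum, by 2.9 kcal/mol, both in electronic energy in the gas phase. Next in the row, set against B3LYP-D3(BJ)/def2-SVP, M06-2X/def2-TZVP//B3LYP-D3(BJ)/def2-SVP raises the barrier, counted from the reactant at its lowest located minimum, by 2.1 kcal/mol, both in electronic energy in the gas phase. Last in the row, set against B3LYP-D3(BJ)/def2-SVP, PBE0-D3(BJ)/def2-SVP//B3LYP-D3(BJ)/def2-SVP raises the barrier, counted from the reactant at its lowest located minimum, by 3.7 kcal/mol, both in electronic energy in the gas phase.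

That leaves where the step leads, the six-membered ring and the dinitrogen on the right of the board. Here the calculation finds a -34.2 kcal/mol reaction energy in electronic energy between the minima at the two ends of the path at ωB97M-V/def2-TZVP//B3LYP-D3(BJ)/def2-SVP in the gas phase. Beside it stands a -32.1 kcal/mol reaction energy in electronic energy between the minima at the two ends of the path at B3LYP-D3(BJ)/def2-SVP in the gas phase.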